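The forecaster's first thought, on seeing `[H]/N=C(/C=O)OC=O` next to `O=CO[C@H]1NC1=O`, would be that two events should run in one step. The forecaster pictured the imine nitrogen closing onto the aldehyde carbon, while it pictured the formyl carbon passing from one oxygen to the other. Let us put that on the board with the labels, using `[H]/[N:2]=[C:8](\[O:3][CH:1]=O)[CH:5]=[O:7]>>O=[CH:1][O:7][C@H:5]1[NH:2][C:8]1=[O:3]`. N2-C5 forms and gives the ring of three atoms. C1-O7 forms, and O3-C1 breaks. As drawn, C5-O7 drops to a single bond, C8-O3 rises to a double bond, and N2-C8 drops to a single bond. The reacting atoms make a ring of six atoms at the saddle point.

What did the forecaster make of that? The forecaster reasoned that a carbonyl group inside a ring of three atoms with a nitrogen should be costly to build. It reasoned that the conjugated starting material would have to be given up for it. The forecaster concluded that the barrier should be high, and that the saddle point should look like the product. The forecaster thought the six-atom arrangement for the formyl transfer might help somewhat, but it thought the bending needed around N2, C5 and C8 would be expensive. On geometry, the forecaster expected the new bond from C1 to O7 to be advanced yet still stretched beyond an ordinary ester bond. The forecaster expected the ring-closing bond from N2 to C5 to be clearly forming yet stretched beyond a full single bond.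

Now we turn to the geometry of the saddle point. The calculation gives lengths of 2.11 Å for N2-C5 and 1.47 Å for C1-O7 and 2.66 Å for O3-C1 at the transition state. For reference, the calculation gives N2-C5 at 1.46 Å at the product end of the path and C1-O7 at 1.37 Å. The bond that is given up starts with O3-C1 at 1.37 Å at the reactant end of the path.

How far has each bond come? A word on definitions before we answer: the bond orders are of Wiberg's kind, in the IAO basis and the charges are IAO charges. By that count, O3-C1 has made 95% of its change in bond order at the transition state, and C1-O7 has made 79% of its change in bond order. For the ring closure, N2-C5 has made 37% of its change in bond order. Across the set, the three forming and breaking bonds have made 70% of their change in bond order on average, and the calculation gives a synchronicity of 0.76 at the transition state. The charges tell us where the electrons sit while the formyl group is in transit. On the oxygen that lets go, the calculation gives -0.33 e on O3 at the reactant end of the path and -0.54 e on O3 at the transition state. On the nitrogen it gives -0.39 e on N2 at the reactant end of the path and -0.48 e on N2 at the transition state.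

Now we need energies, and the convention goes on the board once: what follows is electronic energy at B3LYP-D3(BJ)/def2-SVP in the gas phase wherever nothing else is named, with each barrier counted from the minimum at the reactant end of the path. For the climb the calculation gives a barrier of 42.0 kcal/mol in electronic energy above the minimum at the reactant end of the path at B3LYP-D3(BJ)/def2-SVP in the gas phase. For the whole step it gives a reaction energy of 21.2 kcal/mol in electronic energy between the minima at the two ends of the path at B3LYP-D3(BJ)/def2-SVP in the gas phase.

We go through the guesses one at a time. On the height of the climb, the blind forecast of 45.0 kcal/mol for the barrier in electronic energy above the minimum at the reactant end of the path at B3LYP-D3(BJ)/def2-SVP in the gas phase came out 3.0 kcal/mol too high. On where the saddle point lies along the path, the blind forecast that the transition state would be late holds: the saddle point is late. On the ring-closing bond, the blind forecast of 1.85 Å for N2-C5 at the transition state came out 0.26 Å too short. On the bond that receives the formyl group, the forecast of 1.75 Å for C1-O7 came out 0.28 Å too long.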